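`C=[C:8](C/[C:3](C)=[N:4]\O)[CH:2]=O`

Look at the ring of four reacting atoms at the saddle point, C2, C3, N4 and C8, and take the step as drawn: `C=[C:8](C/[C:3](C)=[N:4]\O)[CH:2]=O>>C=[C:8]1C[C:3]1(C)[N:4](O)[CH:2]=O`. A carbon-carbon bond forms, a carbon-nitrogen bond forms, a carbon-carbon bond breaks and a carbon-nitrogen double bond becomes a single bond: this pattern the step shares with the other members of its class, steps that start from one molecule, all from a public data set, all recomputed at one level. The sorting looks at the changing bonds and at which of them share an atom, at nothing beyond in the molecule; the members hold up to 10 non-hydrogen atoms. What is the starting molecule? It is an open chain that holds an aldehyde and an oxime. C8 is an alkene carbon: it carries a terminal methylene by a double bond, the aldehyde carbon C2, and a methylene link to C3. C2 bears its hydrogen and its carbonyl oxygen. C3 is the oxime carbon: it carries a methyl group and the methylene link, and a double bond joins it to N4, which bears a hydroxyl group. Which bonds change, then? C3-C8 forms. C2-N4 forms. C8-C2 breaks. C3-N4 drops to a single bond. And what is new in the product? You now have a three-membered carbon ring made of C3, C8 and the methylene link, with the double bond of C8 outside the ring. C3 bears N4 by a single bond, and N4 bears the formyl group of C2 beside its hydroxyl group. Both barriers count from the minimum at the reactant end of the path, at B3LYP-D3(BJ)/def2-SVP in the gas phase, with geometries and harmonic frequencies of that level; in this class one molecule passes through the saddle point. Vibrations keep half a quantum each even at absolute zero: the zero-point energy; its change on the way to the saddle point goes into the barrier. The electronic barrier of this step, 81.5 kcal/mol, becomes 79.1 kcal/mol with zero-point energy: the correction amounts to -2.4 kcal/mol. -2.4 kcal/mol is the median correction over 99 of the class's steps, and -3.3 kcal/mol to -1.5 kcal/mol holds four in five of them; the step told here lies inside that range. Taking 2.4 kcal/mol off the electronic barrier of each of these steps gave the one with zero-point energy to within 0.9 kcal/mol in at least four cases in five: the margin to keep. Checked on this step itself: 79.1 kcal/mol from the rule, 79.1 kcal/mol from the calculation, a distance of 0.0 kcal/mol, inside the margin.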